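`Fc1ccccc1[C:2]1=[C:3](Cl)[C:8](=[O:9])[C:5](=[O:4])[O:6]1>>[O+:4]#[C-:5].Fc1ccccc1[C:2](=[O:6])[C:3](Cl)=[C:8]=[O:9]`

`CC(C)[C:2]1=[C:3](Cl)[C:8](=[O:9])[C:5](=[O:4])[O:6]1>>CC(C)[C:2]([C:3](Cl)=[C:8]=[O:9])=[O:6].[C-:5]#[O+:4]`

The two reactions drawn here belong to one class: read from left to right, each is a loss of carbon monoxide from a furan-2,3-dione to an alpha-oxoketene.

The single change between the two structures is the group on C2: a 2-fluorophenyl ring in the 2-fluorophenyl member, an isopropyl group in the isopropyl member. The benzene ring is bonded to C2 through the carbon next to the one that bears fluorine, and the isopropyl group through its central carbon. Each reactant is a five-membered ring with one oxygen atom in it. In both members the ring runs from C2 through C3, C8, C5 and O6 back to C2, with C3-C2 drawn as a double bond, chlorine on C3, carbonyl oxygen O9 on C8 and carbonyl oxygen O4 on C5. Two bonds break in both members, O6-C5 and C5-C8, and no bond forms between atoms that were apart. C5 is the atom common to these two bonds, and it ends as carbon monoxide with O4, as C5-O4 rises to a triple bond. In the chain that remains, O6-C2 rises to a double bond, C3-C2 drops to a single bond and C8-C3 rises to a double bond. The varied group stands on C2, an atom of neither breaking bond: C2 is next to O6, one end of O6-C5, and its own bonds to O6 and C3 change order. The second product in each member is an open-chain alpha-oxoketene, in which C2 is a ketone carbon bearing the varied group, joined through the chlorine-bearing C3 to the ketene carbon C8 and its oxygen O9.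

The kind of energy and the level stay the same throughout: electronic energy, at B3LYP-D3(BJ)/def2-SVP; both media are asked on one set of geometries, optimised in the gas phase; no lower barrier is named where the two lie within 1.0 kcal/mol; the zero of both barriers is the reactant at its lowest located minimum.

The 2-fluorophenyl member's barrier stands at 32.6 kcal/mol and the isopropyl member's at 30.7 kcal/mol in the gas phase: the two lie 1.9 kcal/mol apart, and the isopropyl member has the lower barrier.

In a conductor-like polarizable continuum model of acetonitrile the calculation gives 35.5 kcal/mol for the 2-fluorophenyl member and 34.2 kcal/mol for the isopropyl member; the isopropyl member's is the lower by 1.3 kcal/mol.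

The barriers move by +2.9 kcal/mol for the 2-fluorophenyl member and by +3.5 kcal/mol for the isopropyl member between the gas phase and the conductor-like model of acetonitrile; the gap between the two, counted as the isopropyl member's barrier less the 2-fluorophenyl member's, changes from -1.9 kcal/mol to -1.3 kcal/mol, by 0.6 kcal/mol.

For the 345 pairs counted in this class, which 238 reactions make up, 3.0 kcal/mol is the median size of a barrier's move and 0.4 kcal/mol that of a gap's; eight of ten gaps move by 0.9 kcal/mol or less; the order that is called in the gas phase, in 196 pairs, stands in the conductor-like model of acetonitrile in 183, is turned round in none and is too close to call in 13; this pair is one of those counted.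

For a further pair of this class, carry the gap over from the gas phase to the conductor-like model of acetonitrile unchanged and allow 0.9 kcal/mol, which covers eight cases of ten; a barrier by itself moves by 3.0 kcal/mol in the median, at least twice as far as a gap (0.4 kcal/mol); the 0.9 kcal/mol comes from the spread of the gaps' moves and holds nothing of the error of the continuum model.

Worked on this pair: a move of 0.6 kcal/mol, within the 0.9 kcal/mol that eight of ten keep; and the order stands: the lower barrier is the isopropyl member's in the gas phase and in the conductor-like model of acetonitrile.

How often such an estimate holds was counted on some computed cases of the class; for further cases it may hold less often.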